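`C[C:9](C)=[CH:2]/[C:4](C)=[CH:7]\C`

The forecaster thought of a conjugated diene with C9 and C7 as its two terminal alkene carbons. The step as drawn is `C[C:9](C)=[CH:2]/[C:4](C)=[CH:7]\C>>C[C:9]1(C)[CH:2]=[C:4](C)[C@H:7]1C`. C9 carries two methyl groups, and C7 and C4 carry one each. C9-C7 forms, so a ring of four carbons closes through C9, C2, C4 and C7. C4-C2 rises to a double bond, while C4-C7 and C9-C2 each drop to a single bond. One sigma bond forms and none breaks.

The forecaster reasoned that this would be a thermal electrocyclic closure in which the two termini swing together. It reasoned that the whole cost would lie in lost conjugation, in the twisting that a conrotatory motion needs and in building the four-membered ring. The closure was thought to be uphill in energy because a cyclobutene would lack the conjugation that should stabilize the diene. The barrier for closure should therefore stand above that of the reverse ring opening. The forecaster expected the methyl groups on C9 and C7 to raise the barrier somewhat above that of the parent diene, since one methyl group on each terminus would have to pass inside the forming ring. It also expected the methyl groups to ease the twisted, partly radicaloid transition structure slightly, but it judged the balance to be a net increase. Since the closure would be uphill, the transition state should resemble the product more than the reactant. The forecaster concluded that the transition state would be late. The forecaster pictured the termini closing in until significant overlap could arise, and it judged that the forming C9-C7 bond would by then have passed the midpoint toward its final single-bond length.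

In the calculation, the path runs in one stage. For the energy of the step, energies are given in electronic energy at ωB97M-V/def2-TZVP//B3LYP-D3(BJ)/def2-SVP in the gas phase, unless something else is named, and a barrier is counted from the minimum at the reactant end of the path. The ring stands against the open chain with a reaction energy in electronic energy between the minima at the two ends of the path at ωB97M-V/def2-TZVP//B3LYP-D3(BJ)/def2-SVP in the gas phase that comes to 7.0 kcal/mol. The climb of the closure comes to a barrier of 51.0 kcal/mol in electronic energy above the minimum at the reactant end of the path at ωB97M-V/def2-TZVP//B3LYP-D3(BJ)/def2-SVP in the gas phase. The blind forecast of 42.0 kcal/mol for the barrier in electronic energy above the minimum at the reactant end of the path at ωB97M-V/def2-TZVP//B3LYP-D3(BJ)/def2-SVP in the gas phase came out 9.0 kcal/mol too low.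

Attention then turns to the new bond, for which the computed path shows C9-C7 at 1.59 Å at the product end of the path and C9-C7 at 2.25 Å at the transition state. The forecast of 2.15 Å for C9-C7 came out 0.10 Å too short, which counts as a hit.

For the electronic picture of the ring closure, bond orders are Wiberg bond orders in the IAO basis and charges are IAO charges, at B3LYP-D3(BJ)/def2-SVP. The computed charges on the terminal carbon C7 are a charge of -0.14 e on C7 at the reactant end of the path and a charge of -0.12 e on C7 at the transition state. Its partner C9 carries a charge of 0.04 e on C9 at the reactant end of the path and a charge of 0.07 e on C9 at the transition state. The contact between the termini shows a C9-C7 bond order of 0.51. C9-C7 stands at 52% of its change in bond order. Along the chain stand a C4-C2 bond order of 1.54, a C4-C7 bond order of 1.32 and a C9-C2 bond order of 1.32. The blind forecast that the transition state would be late does not hold: the saddle point is central.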